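`O=[C:7]=[CH:6]Cl.ClC=[C:3]=[O:5]`

The two reactants are the same molecule, `O=C=CCl`, and each carries a chlorine and a hydrogen on the terminal carbon of its cumulated system. In one molecule the reacting atoms are the chlorine-bearing carbon C6 and the carbonyl carbon C7 next to it; in the other they are the central carbon C3 and its oxygen O5. The labelled reaction is `O=[C:7]=[CH:6]Cl.ClC=[C:3]=[O:5]>>O=[C:7]1[C@@H:6](Cl)/[C:3](=C/Cl)[O:5]1`. As drawn, C6-C3 forms and C7-O5 forms, so a four-membered ring closes. In that ring the carbonyl oxygen on C7 stays outside, and so does the chlorinated carbon that remains doubly bonded to C3. C6-C7 drops to a single bond, and C3-O5 drops to a single bond.

From the structures alone, the forecaster reasoned that the central carbon of such a cumulated system would be the electrophilic site and the terminal carbon the nucleophilic one. It reasoned that the carbon-carbon bond should therefore be the natural opening event, and that this bond would leave negative charge on O5 and positive character on C7. Ring closure by O5 onto C7 was expected only once that separation of charge had developed. The forecaster pictured a saddle point with the carbon-carbon bond partly made and the carbon-oxygen contact still long, and it judged that such a saddle point would count as central in overall progress. The forecaster concluded that closure beyond the barrier would amount to a separate phase, so that the path should run in two stages. On the height of the barrier, the forecaster argued that the chlorine on C6 would weaken the nucleophile, while the chlorine of the other molecule was thought to sharpen C3 as an electrophile and to steady the developing negative charge.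

Two conventions are needed to follow the path. For bonding, charges are IAO charges and bond orders are Wiberg bond orders in the IAO basis. For energies, unless something else is named, an energy here is an electronic energy at B3LYP-D3(BJ)/def2-SVP in the gas phase, and a barrier is counted from the complex of the two partners.

The place to start is the reactant end of the path, with attention to the two separations across which the ring must close: 1% into the stretch of the path in which the bonds change, the electronic energy at B3LYP-D3(BJ)/def2-SVP in the gas phase stands at 6.5 kcal/mol above the complex of the two partners; C6-C3 is 2.41 Å long (bond order 0.10), C7-O5 is 2.84 Å long (0.02).

What to look at next is the position of the energy maximum. In the calculation, the transition state lies at 30% of the stretch of the path in which the bonds change. On that position, the blind forecast that the transition state would be central does not hold: judged by how far the bond changes have come, the transition state is early. The top of the profile corresponds to a barrier of 15.5 kcal/mol in electronic energy above the complex of the two partners at B3LYP-D3(BJ)/def2-SVP in the gas phase. A single-point energy on the same geometries yields a barrier of 16.0 kcal/mol in electronic energy above the complex of the two partners at ωB97M-V/def2-TZVP//B3LYP-D3(BJ)/def2-SVP in the gas phase. The blind forecast of 24.0 kcal/mol for the barrier in electronic energy above the complex of the two partners at B3LYP-D3(BJ)/def2-SVP in the gas phase came out 8.5 kcal/mol too high.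

The remaining question is how the two new bonds share the path. At the saddle point, C6-C3 is further along than C7-O5 at the transition state. Measured over the whole stretch, C6-C3 is half changed at 28% of the stretch of the path in which the bonds change, whereas C7-O5 is half changed at 69% of that stretch. Concerning the sequence, the blind forecast that C6-C3 would change before C7-O5 along the path holds: along the path C6-C3 changes before C7-O5. As to the number of phases, the forecast that the path would run in two stages does not hold: along the path the bonds change in one stage.

The same two contacts are then inspected at the product end, where the ring atoms stand at bonding distance: 99% into the stretch of the path in which the bonds change, the electronic energy at B3LYP-D3(BJ)/def2-SVP in the gas phase stands at 19.5 kcal/mol below the complex of the two partners; C6-C3 is 1.51 Å long (bond order 0.96), C7-O5 is 1.43 Å long (0.91).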